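The bonds to be made and broken in `COC(=O)c1ccc([C:4](=[CH2:3])[CH2:6][Se@:7](C)=[O:8])cc1>>COC(=O)c1ccc([C:4]([CH2:3][O:8][Se:7]C)=[CH2:6])cc1` are these: C3-O8 forms and C6-Se7 breaks. The step drawn here, read from left to right, is a [2,3]-sigmatropic rearrangement of an allylic sulfoxide or selenoxide (the Mislow-Evans type). The reactant is built on a benzene ring that holds a methyl ester group para to C4. C4 is bonded to three carbons: to a ring carbon and C6 by single bonds, and to C3 by a double bond. C3 and C6 each carry two hydrogens. Se7 stands on C6 and carries a methyl group and O8, with Se7-O8 drawn as a double bond and the configuration at selenium specified. The product has C6 as a terminal methylene carbon on C4 and C3 as a methylene carbon between C4 and O8. Selenium in the product has two single bonds, one to O8 and one to the methyl group, and no configuration is drawn there. C3-C4 drops to a single bond, C4-C6 rises to a double bond, and Se7-O8 drops to a single bond. At the saddle point, the reacting atoms C3, C4, C6, Se7 and O8 form a ring of five atoms. Barriers are told in electronic energy, at B3LYP-D3(BJ)/def2-SVP; the geometries are those optimised in the gas phase, and a solvent model enters by single-point energies on them; every barrier is taken from the reactant at its lowest located minimum. This step's barrier stands at 8.8 kcal/mol in the gas phase and at 10.2 kcal/mol in a conductor-like polarizable continuum model of toluene; the shift with the change of medium is +1.4 kcal/mol. In the class as counted, 157 steps, eight of ten shifts lie from +1.0 kcal/mol to +1.8 kcal/mol, around a median of +1.5 kcal/mol; this step, itself counted, lies within that span. For a further step that belongs to this class, the barrier in the conductor-like model of toluene is estimated as the one in the gas phase plus 1.5 kcal/mol; the margin that goes with the estimate is 0.5 kcal/mol, the farthest that the span runs from its median; the margin takes up the spread of the shift: how near a continuum model comes to a real solvent is another matter. Carried out on this step, the rule gives 8.8 kcal/mol plus 1.5 kcal/mol, that is 10.3 kcal/mol, while the conductor-like model of toluene gives 10.2 kcal/mol; the gap, 0.1 kcal/mol, lies inside the margin; with nothing added the gap would be 1.4 kcal/mol. With the geometries unchanged, a better level, ωB97M-V/def2-TZVP, gives this step a gas-phase barrier of 16.8 kcal/mol.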